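In `COC(=O)[C:8]#[N+:7][N-:9]C.O=[N+]([O-])c1ccc([N:4]=[C:1]=O)cc1>>COC(=O)[c:8]1[n:7][n:9](C)[c:1](=O)[n:4]1-c1ccc([N+](=O)[O-])cc1`, two bonds have to form, C8-N4 and N9-C1, and N4-C1 drops to a single bond, while C8-N7 drops from a triple to a double bond.

As drawn, from left to right, this step is a 1,3-dipolar cycloaddition of a nitrile imine to an isocyanate.

Partner A is `C[N-:9][N+:7]#[C:8]C(=O)OC`, which bears N7, C8 and N9, and partner B is `O=[C:1]=[N:4]c1ccc([N+](=O)[O-])cc1`, which bears C1 and N4.

C8 carries the methyl ester group and is joined to N7, which in turn is joined to N9, the nitrogen with the methyl group. N4 carries the nitrophenyl ring, and C1 is the carbonyl carbon beside it. As drawn, no bond breaks outright, and the product holds a ring of five atoms.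

What do the two new contacts look like at the saddle point? The optimised structure, with a single imaginary frequency of 133i cm-1, has C8-N4 at 3.01 Å and N9-C1 at 1.83 Å at the transition state. For scale, the calculation has C8-N4 at 1.39 Å at the product end of the path and N9-C1 at 1.39 Å.

Charges are IAO charges and bond orders are Wiberg bond orders in the IAO basis, at B3LYP-D3(BJ)/def2-SVP. Which of the two new bonds has come further? At the transition state, C8-N4 is less advanced than N9-C1. The optimised structure has N9-C1 with a bond order of 0.45 at the transition state and C8-N4 with a bond order of 0.02. In terms of progress, N9-C1 has covered 39% of the way to its product bond order, while C8-N4 has covered 2% of the way to its product bond order.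

Where between the two ends of the path does this point lie? This is an early transition state, and the two forming bonds have made 21% of their change in bond order on average at the transition state.

Which partner gives electrons on the way there? In the calculation, partner A has given up 0.38 e of charge at the transition state, and partner B has taken up 0.38 e of charge at the transition state. Of the two possible pairings of frontier orbitals, the gap from the HOMO of partner A to the LUMO of partner B at B3LYP-D3(BJ)/def2-SVP, 3.8 eV, is smaller than the gap from the HOMO of partner B to the LUMO of partner A at B3LYP-D3(BJ)/def2-SVP, 6.2 eV. At the nitrogen that carries the methyl group, the charges are -0.25 e on N9 at the reactant end of the path and -0.12 e on N9 at the transition state.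

How high is the climb to this saddle point? Unless something else is named, barriers are counted from the complex of the two partners and given in electronic energy, in the gas phase, at ωB97M-V/def2-TZVP//B3LYP-D3(BJ)/def2-SVP. The calculation gives a barrier that comes to 16.0 kcal/mol in electronic energy above the complex of the two partners at ωB97M-V/def2-TZVP//B3LYP-D3(BJ)/def2-SVP in the gas phase.

And where does the step end? Closing the ring brings a reaction energy that comes to -68.4 kcal/mol in electronic energy between the minima at the two ends of the path at ωB97M-V/def2-TZVP//B3LYP-D3(BJ)/def2-SVP in the gas phase.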